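`CC[C:1]#[N+:3][CH2-:7].C/[CH:8]=[CH:9]\CC#N`

The bonds to be made are C1-C8 and C7-C9, in this reaction: `CC[C:1]#[N+:3][CH2-:7].C/[CH:8]=[CH:9]\CC#N>>CC[C:1]1=[N:3][CH2:7][C@H:9](CC#N)[C@@H:8]1C`

As drawn, from left to right, this step is a 1,3-dipolar cycloaddition of a nitrile ylide to an alkene.

What are the two molecules? The first, `[CH2-:7][N+:3]#[C:1]CC`, is the nitrile ylide, a chain of C1, N3 and C7. A triple bond joins C1 to N3, and C1 carries an ethyl group. N3 bears a formal positive charge, and C7, a methylene end, bears a formal negative charge. The second, `C/[CH:8]=[CH:9]\CC#N`, is an alkene with a cis double bond between C8 and C9. C8 carries a methyl group and C9 a cyanomethyl group.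

Which end of the ylide meets which alkene carbon? C1, with its ethyl group, is bonded to C8, the carbon with the methyl group. C7 is bonded to C9, the carbon with the cyanomethyl group.

What happens to the bonds already there? C8-C9 drops to a single bond. The link between C1 and N3 is drawn as a double bond in the product, `CC[C:1]1=[N:3][CH2:7][C@H:9](CC#N)[C@@H:8]1C`, and that product carries no formal charges. Its five-membered ring holds C1, N3, C7, C9 and C8, and C8 and C9 are stereocentres, each with one hydrogen.

One level serves throughout, B3LYP-D3(BJ)/def2-SVP, and the energies are electronic; the geometries are those optimised in the gas phase, and a solvent model enters by single-point energies on them; barriers are heights above the separated molecules.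

From the gas phase to a conductor-like polarizable continuum model of toluene this step's barrier goes from 2.8 kcal/mol to 3.7 kcal/mol; that makes a shift of +0.9 kcal/mol.

With 166 steps of this class counted, a median shift of +1.0 kcal/mol is found, and a span of +0.5 kcal/mol to +1.5 kcal/mol for eight of ten; this step, itself counted, lies within that span.

Turning to a further step of this class, the barrier in the gas phase plus 1.0 kcal/mol serves as the estimate of the one in the conductor-like model of toluene, the margin being 0.5 kcal/mol, the span's greatest distance from the median; what the margin covers is the shift's spread among the counted steps, not a model's error.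

For the step at hand, 2.8 kcal/mol plus 1.0 kcal/mol gives 3.8 kcal/mol; the calculation in the conductor-like model of toluene gives 3.7 kcal/mol; the two lie 0.1 kcal/mol apart, inside the margin; the barrier in the gas phase, left as it is, lies 0.9 kcal/mol from the value computed in the conductor-like model of toluene.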